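In `C[C@:9]1([CH:4]=O)[CH:5]=[CH:6][CH:2]=[C:8]1c1cccnc1>>C[C:9]1=[C:8](c2cccnc2)[CH:2]=[CH:6][C@@H:5]1[CH:4]=O`, C4-C5 has to form and C4-C9 has to break. As drawn, from left to right, this step is a [1,5]-sigmatropic shift of an acyl group around a cyclopentadiene ring.

What does the reactant carry at its reacting atoms? Its five-membered carbon ring holds C9, C5, C6, C2 and C8. C9 is the one ring atom with no double bond. Its four neighbours are all carbon atoms: C5 and C8 in the ring, a methyl group, and C4, the carbon of the formyl group. C5 and C6 share one ring double bond, C2 and C8 share the other, and C6-C2 joins them as a single bond. C5, C6 and C2 each bear a hydrogen. C8 bears a pyridine ring instead, with one ring carbon between the point of attachment and the nitrogen.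

Which ring atom receives the formyl group? It is C5, the neighbour of C9 that bears a hydrogen. C4 keeps its oxygen and its hydrogen, and its one bond to the five-membered ring is the bond that changes partner.

What happens to the ring double bonds? C5-C6 drops to a single bond, and C2-C8 drops to a single bond. C9-C8 rises to a double bond, and C6-C2 rises to a double bond.

What is new in the product? C5 now bears the formyl group beside its hydrogen and is the ring atom with no double bond, while C9 retains the methyl group alone. The drawn stereocentre is C9 in the reactant and C5 in the product.

In this class one molecule passes through the saddle point; level, geometries and harmonic frequencies: B3LYP-D3(BJ)/def2-SVP, gas phase; both barriers count from the reactant at its lowest located minimum. Zero-point energy is what a molecule's vibrations keep at absolute zero; a barrier takes in its change from starting point to saddle point. 15.4 kcal/mol in electronic energy, 14.4 kcal/mol with zero-point energy: a correction of -1.0 kcal/mol. Over 145 counted reactions of the class: a median of -1.0 kcal/mol, -1.5 kcal/mol to -0.8 kcal/mol for four in five. What to try on a further reaction of the class: take off 1.0 kcal/mol, allow a margin of 0.5 kcal/mol; at least four cases in five stayed inside that. 15.4 kcal/mol less 1.0 kcal/mol leaves 14.4 kcal/mol; computed: 14.4 kcal/mol; the gap, 0.0 kcal/mol, lies inside the margin.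

How often such an estimate holds was counted on some computed cases of the class; for further cases it may hold less often.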